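Bonds come first, in the reaction as drawn: `[CH:3]#[N+:5][CH2-:7].C[C@H](Cl)[CH:8]=[O:1]>>C[C@H](Cl)[C@H:8]1[CH:3]=[N:5][CH2:7][O:1]1`. Two bonds form, C3-C8 and C7-O1, and no bond breaks. C8-O1, drawn double in the aldehyde, drops to a single bond in the ring, and C3-N5 drops from a triple to a double bond. C3-C8 joins the terminal carbon of the left-hand molecule to the carbonyl carbon, and C7-O1 joins its methylene end to the carbonyl oxygen.

The structures show what each atom brings. In `[CH:3]#[N+:5][CH2-:7]`, C3 carries one hydrogen and is triply bonded to N5, N5 bears the formal positive charge, and C7 is a methylene end with the formal negative charge. In `C[C@H](Cl)[CH:8]=[O:1]`, C8 carries one hydrogen and is doubly bonded to O1, and its remaining neighbour is a stereocentre with a methyl group, a chlorine atom and a hydrogen. The product `C[C@H](Cl)[C@H:8]1[CH:3]=[N:5][CH2:7][O:1]1` is a five-membered ring of three carbons, one nitrogen and one oxygen. C8 is a new stereocentre there.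

As drawn, from left to right, this step is a 1,3-dipolar cycloaddition of a nitrile ylide to a carbonyl group.

In what follows, energies are given in electronic energy at B3LYP-D3(BJ)/def2-SVP in the gas phase and a barrier is counted from the complex of the two partners, unless something else is named. Bond orders are Wiberg bond orders in the IAO basis and charges are IAO charges.

Where on the path does the transition state lie? The transition state comes at 29% of the stretch of the path in which the bonds change. The atoms to look at there are C3 and C8, then C7 and O1: at 29% of the stretch of the path in which the bonds change, the electronic energy at B3LYP-D3(BJ)/def2-SVP in the gas phase is 2.2 kcal/mol above the complex of the two partners, with C3-C8 at 2.09 Å (bond order 0.38), C7-O1 at 2.56 Å (0.14).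

How high is the climb to that saddle point? The climb comes out as a barrier of 2.2 kcal/mol at B3LYP-D3(BJ)/def2-SVP in the gas phase, in electronic energy, above the complex of the two partners. Beside it stands a barrier of 2.9 kcal/mol at ωB97M-V/def2-TZVP//B3LYP-D3(BJ)/def2-SVP in the gas phase, in electronic energy, above the complex of the two partners.

Does this saddle point count as early or late? Early or late is judged here by the bond orders: on average the two forming bonds have come 23% of their way at the transition state (early under 40%, late over 60%), which makes it early; the place on the way, in per cent of the stretch, is a second measure.

Which of the two new bonds has come further at the transition state? C3-C8 is further along than C7-O1 at the transition state.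

Do the two bonds change together or one after the other? Along the path C7-O1 lags behind C3-C8. For C3-C8 and C7-O1 in turn, the calculation places the midpoints of the change: C3-C8 reaches half of its change at 39% of the stretch of the path in which the bonds change, and C7-O1 reaches half of its change at 64% of that stretch. Along the path the bonds change in one stage.

Next come C7 and O1, the atoms that close the ring, with C3 and C8 beside them: at 98% of the stretch of the path in which the bonds change, the electronic energy at B3LYP-D3(BJ)/def2-SVP in the gas phase is 42.6 kcal/mol below the complex of the two partners, with C3-C8 at 1.52 Å (bond order 0.97), C7-O1 at 1.63 Å (0.83).

The path goes on beyond the point at 98% of that stretch: the energy there is still 9.4 kcal/mol above the minimum at the product end of the path. The calculation finds a reaction energy of -52.0 kcal/mol at B3LYP-D3(BJ)/def2-SVP in the gas phase, in electronic energy, between the minima at the two ends of the path.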